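Which bonds have to be made and broken in `CC(=O)OC[N+:5](=[CH2:7])[CH-:10][CH:9]=[C:4](C)[CH3:6]>>CC(=O)OC[N:5]([CH3:7])/[CH:10]=[CH:9]\[C:4](C)=[CH2:6]`? H6-C7 forms and H6-C6 breaks.

As drawn, from left to right, this step is a [1,6] shift of hydrogen from a methyl group, cis to the dipole on the far carbon of the vinyl group, to the methylene end of a vinyl azomethine ylide, giving an N-methyl-1-aminodiene.

What does the reactant hold at its reacting atoms? The molecule is neutral overall, with a formal plus charge on N5 and a formal minus charge on C10. N5 is bonded to three carbons: C7, a methylene joined by a double bond; C10, joined by a single bond; and the methylene of an acetoxymethyl group. C10 is joined by a single bond to C9, and C9 by a double bond to C4. C4 bears two methyl groups. C6 is one of these two, and it holds H6.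

What is new in the product? The former H6 stands on C7, which is now a methyl group on N5, and C6 is a methylene end. C6-C4 rises to a double bond. C9-C10 rises to a double bond, with N5 and C4 cis across it. C4-C9 drops to a single bond, and N5-C7 drops to a single bond. Neither N5 nor C10 bears a formal charge.

In this class one molecule passes through the saddle point; its barriers here are measured from the reactant at its lowest located minimum, at B3LYP-D3(BJ)/def2-SVP, gas phase, on that level's own geometries and harmonic frequencies.

To the electronic barrier is added the change in zero-point energy, the energy that a molecule's vibrations keep even at absolute zero.

The correction of -1.4 kcal/mol carries this step's electronic barrier, 3.2 kcal/mol, to the barrier with zero-point energy, 1.8 kcal/mol.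

Four in five corrections among 127 counted steps of this class fall between -2.1 kcal/mol and -1.2 kcal/mol; the median is -1.6 kcal/mol; the step told here lies inside that range.

A margin of 0.5 kcal/mol around the electronic barrier less 1.6 kcal/mol took in at least four in five of these steps: keep it for a further step.

Here: 1.6 kcal/mol with the median correction, 1.8 kcal/mol by the calculation: 0.2 kcal/mol apart, inside the margin.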